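`Clc1c[c:8]([N:4]=[N+:6]=[N-:2])[n:1]cn1`

What can be read off the drawing before anything is computed? The azide group sits on C8, and its nitrogens run N4, N6, N2, with N2 at the free end. C8 is also bonded to the ring nitrogen N1. The six-membered ring carries a chlorine and a second ring nitrogen. The step as drawn is `Clc1c[c:8]([N:4]=[N+:6]=[N-:2])[n:1]cn1>>Clc1c[c:8]2[n:4][n:6][n:2][n:1]2cn1`.

As drawn, from left to right, this step is an azide-tetrazole ring closure.

N1-N2 forms. The product carries a five-membered ring fused to the six-membered one.

What could be said at this stage, with the structures alone in hand? The forecaster reasoned that the azide had to bend toward the ring at a cost in energy. It reasoned that N1 and N2 were already held close. It argued that the second ring nitrogen and the chlorine would weaken N1 as a donor and push the barrier up. The forecaster expected the new bond and the fused bicyclic system to favour the closed form. It also expected the electron-poor parent ring to temper that gain. It concluded that the closure would release energy.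

A sceptic now has to ask how high the saddle point lies, and above what. Barriers are counted from the reactant at its lowest located minimum; unless something else is named they are given in electronic energy, in the gas phase, at ωB97M-V/def2-TZVP//B3LYP-D3(BJ)/def2-SVP. The climb comes out as a 21.7 kcal/mol barrier in electronic energy above the reactant at its lowest located minimum at ωB97M-V/def2-TZVP//B3LYP-D3(BJ)/def2-SVP in the gas phase. The blind forecast of 22.0 kcal/mol for the barrier in electronic energy above the reactant at its lowest located minimum at ωB97M-V/def2-TZVP//B3LYP-D3(BJ)/def2-SVP in the gas phase came out 0.3 kcal/mol too high, which counts as a hit.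

Does that one figure answer the question, though? It leaves out vibration. Zero-point energy is the vibrational energy that a molecule keeps even in its lowest state. With that term included, the calculation has a 21.1 kcal/mol barrier in electronic energy with zero-point energy above the reactant at its lowest located minimum at ωB97M-V/def2-TZVP//B3LYP-D3(BJ)/def2-SVP in the gas phase.

What happens once heat enters the count? Enthalpy brings a 20.5 kcal/mol barrier in enthalpy above the reactant at its lowest located minimum at ωB97M-V/def2-TZVP//B3LYP-D3(BJ)/def2-SVP in the gas phase.

And what is the figure that a rate would call for? Free energy supplies a 22.0 kcal/mol barrier in free energy (harmonic, 1 atm) above the reactant at its lowest located minimum at ωB97M-V/def2-TZVP//B3LYP-D3(BJ)/def2-SVP in the gas phase.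

How much hangs on the treatment of the low modes? That treatment yields a 21.8 kcal/mol barrier in free energy (low modes after Grimme, 1 atm) above the reactant at its lowest located minimum at ωB97M-V/def2-TZVP//B3LYP-D3(BJ)/def2-SVP in the gas phase.

Does the choice of standard state matter? The other standard state gives a 22.0 kcal/mol barrier in free energy (harmonic, 1 M) above the reactant at its lowest located minimum at ωB97M-V/def2-TZVP//B3LYP-D3(BJ)/def2-SVP in the gas phase and a 21.8 kcal/mol barrier in free energy (low modes after Grimme, 1 M) above the reactant at its lowest located minimum at ωB97M-V/def2-TZVP//B3LYP-D3(BJ)/def2-SVP in the gas phase.

Where, finally, does the step lead? The path ends with a 1.5 kcal/mol reaction energy in electronic energy between the minima at the two ends of the path at ωB97M-V/def2-TZVP//B3LYP-D3(BJ)/def2-SVP in the gas phase. The step has a 1.5 kcal/mol reaction energy in electronic energy between the separate, relaxed molecules of the two sides at ωB97M-V/def2-TZVP//B3LYP-D3(BJ)/def2-SVP in the gas phase. The calculation also has a 6.4 kcal/mol reaction energy in electronic energy between the minima at the two ends of the path at B3LYP-D3(BJ)/def2-SVP in the gas phase. The blind forecast of -4.0 kcal/mol for the reaction energy in electronic energy between the separate, relaxed molecules of the two sides at ωB97M-V/def2-TZVP//B3LYP-D3(BJ)/def2-SVP in the gas phase came out 5.5 kcal/mol too low.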